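Which groups sit at the reacting atoms? The drawn structures answer that before any energy is needed. The 2-chlorophenyl member is `Clc1ccccc1[N:4]=[N+:1]=[N-:5].COC(=O)C[C:6]#[CH:3]>>COC(=O)C[c:6]1[n:5][n:1][n:4](-c2ccccc2Cl)[cH:3]1`, and the cyanomethyl member is `N#CC[N:4]=[N+:1]=[N-:5].COC(=O)C[C:6]#[CH:3]>>COC(=O)C[c:6]1[n:5][n:1][n:4](CC#N)[cH:3]1`. The group that differs stands directly on N4, an azide nitrogen, and N4-C3 forms at that atom. At the other end of the azide, N5-C6 forms to the internal alkyne carbon. The alkyne partner, with its ester group on a methylene, is the same in both. Each product has a five-membered ring with three nitrogens.

What should that one change do to the barrier? The forecaster reasoned that conjugation with the ring would be partly surrendered on the way to the transition state. The forecaster expected the chlorine to hinder N4 in its approach to C3. The cyanomethyl member would have no conjugation to give up, and its methylene would offer no obstacle. The forecaster argued that the pull of the cyano group would lower the empty orbital of the azide and strengthen its interaction with the filled orbital of the alkyne. The forecaster concluded that the cyanomethyl member would have the lower barrier and guessed a size for the gap.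

Unless the sentence names something else, read every energy as electronic energy at ωB97M-V/def2-TZVP on geometries from B3LYP-D3(BJ)/def2-SVP in the gas phase and every barrier as measured from the separated molecules. The blind forecast that the cyanomethyl member would have the lower barrier does not hold: the barrier in electronic energy above the separated molecules at ωB97M-V/def2-TZVP//B3LYP-D3(BJ)/def2-SVP in the gas phase for the cyanomethyl member, 19.1 kcal/mol, is higher than that for the 2-chlorophenyl member, 17.9 kcal/mol. On the size of the gap, the blind forecast of 1.5 kcal/mol for the gap by which the cyanomethyl member would lie below the other, both barriers taken in electronic energy above the separated molecules at ωB97M-V/def2-TZVP//B3LYP-D3(BJ)/def2-SVP in the gas phase, came out 2.7 kcal/mol too large. The barrier in electronic energy above the separated molecules at ωB97M-V/def2-TZVP//B3LYP-D3(BJ)/def2-SVP in the gas phase of the 2-chlorophenyl member lies 1.2 kcal/mol below that of the cyanomethyl member.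

What has to be known next is the state of the bonds at each saddle point. Bond orders are Wiberg bond orders in the IAO basis, at B3LYP-D3(BJ)/def2-SVP. Does the bond on the nitrogen that carries the group tell the members apart? The two members are about the same in the N4-C3 distance, the mean share of their change in bond order that the two forming bonds have made and the synchronicity, all at the transition state. The other forming bond needs its own look: N5-C6 at the transition state of the 2-chlorophenyl member, 2.16 Å, is shorter than that bond at the transition state of the cyanomethyl member, 2.20 Å.

Do the two forming bonds differ within one member? N4-C3 at the transition state of the 2-chlorophenyl member, 2.19 Å, and N5-C6, 2.16 Å, are about the same, and at the transition state of the 2-chlorophenyl member, N5-C6 and N4-C3 are about equally far along. N4-C3 at the transition state of the cyanomethyl member, 2.21 Å, and N5-C6, 2.20 Å, are about the same, and N4-C3 and N5-C6 are about equally far along at the transition state of the cyanomethyl member. Where on the path do the two saddle points stand? The transition state is early in both members.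

Where does the step end? The reaction energy in electronic energy between the separate, relaxed molecules of the two sides at ωB97M-V/def2-TZVP//B3LYP-D3(BJ)/def2-SVP in the gas phase for the cyanomethyl member, -76.7 kcal/mol, and that for the 2-chlorophenyl member, -76.2 kcal/mol, are about the same. How much hangs on the level of theory? The barrier in electronic energy above the separated molecules at B3LYP-D3(BJ)/def2-SVP in the gas phase for the cyanomethyl member, 13.4 kcal/mol, and that for the 2-chlorophenyl member, 13.1 kcal/mol, are about the same.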